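`[CH:1]#[N+:5][S-:4].CC(=O)c1ccc([C:6]#[CH:2])cc1`

Bonds to make: C1-C6 forms and S4-C2 forms, and these two new bonds close one ring. No bond breaks as drawn. With the product ring drawn in alternating single and double bonds, C1-N5 goes from a triple to a double bond, and C6-C2 goes from a triple to a double bond. The whole change in one line: `[CH:1]#[N+:5][S-:4].CC(=O)c1ccc([C:6]#[CH:2])cc1>>CC(=O)c1ccc(-[c:6]2[cH:1][n:5][s:4][cH:2]2)cc1`.

One reactant is `[CH:1]#[N+:5][S-:4]`, a chain of three heavy atoms. C1 is triple-bonded to N5, and N5 is singly bonded to S4. The formal plus charge is on N5 and the formal minus charge is on S4. C1 carries one hydrogen and no other substituent, and S4 has no neighbour apart from N5.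

The other reactant is `CC(=O)c1ccc([C:6]#[CH:2])cc1`, a benzene ring with two groups para to each other: a terminal alkyne and an acetyl group. C6 is the inner alkyne carbon, bonded directly to the benzene ring. C2 is the terminal alkyne carbon and carries one hydrogen. The acetyl group sits on the ring carbon para to the one that bears C6, and it is attached to no reacting atom.

The product is `CC(=O)c1ccc(-[c:6]2[cH:1][n:5][s:4][cH:2]2)cc1`, an isothiazole carrying a para-acetylphenyl group. Its new ring has five atoms. Read round, they run C6, C1, N5, S4, C2 and back to C6. The hydrogen on C1 stays there, now on the ring carbon next to N5, and the hydrogen on C2 stays there, on the ring carbon next to S4. The benzene ring stays on C6, which stands between C1 and C2, and the acetyl group keeps its para position on that benzene ring.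

This reaction's class has a card, which rests on 59 reactions of our own computing; each is, as drawn, a 1,3-dipolar cycloaddition of a nitrile sulfide to an alkyne, and has a path that joins its two ends; all of them vary in the group on the nitrile sulfide's carbon and in the group on the triple bond. The level is ωB97M-V/def2-TZVP//B3LYP-D3(BJ)/def2-SVP in the gas phase, the energies are electronic, and a barrier counts from the separated molecules. From 5.0 kcal/mol to 13.3 kcal/mol run the middle eight tenths of the card's barriers; the median of all is 6.8 kcal/mol. As an estimate for a member left out, the median of the others has a mean absolute error of 3.2 kcal/mol; for 37% of the members it lies within two kcal/mol. Left out in its turn, this reaction is given 6.8 kcal/mol. Calculated, the barrier is 10.1 kcal/mol. Against the card's middle eight tenths this barrier lies inside the span. The estimate came out 3.3 kcal/mol too low, a miss about as large as the card's mean error of 3.2 kcal/mol. At the saddle point, for C1-C6 eight of ten of the card's reactions have 2.31 Å to 2.45 Å, the card estimates 2.40 Å, and the calculation gives 2.29 Å; for S4-C2 eight of ten of the card's reactions have 2.55 Å to 2.75 Å, the card estimates 2.65 Å, and the calculation gives 2.69 Å. The saddle point is early, judged by how far the bond changes have come.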